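The bonds to be made in `C[CH:6]=[C:2]=O.C[Si](C)(C)CC[CH:4]=[O:9]>>C[Si](C)(C)CC[C@@H:4]1[C@@H:6](C)[C:2](=O)[O:9]1` are C6-C4 and C2-O9. In the same step C6-C2 drops to a single bond and C4-O9 drops to a single bond. The product is drawn with a four-membered ring that carries a methyl group on one carbon and the silicon-bearing chain on the next. As drawn, from left to right, this step is a [2+2] cycloaddition of a ketene with a carbonyl compound to a beta-lactone.

How high is the saddle point between the two ends? And once a height is named, what does the word barrier stand for: which kind of energy, which zero, which level, which medium? The saddle point stays the same throughout; only the way of counting it moves.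

The starting number needs its convention. Unless something else is named, an energy here is an electronic energy at ωB97M-V/def2-TZVP on geometries from B3LYP-D3(BJ)/def2-SVP in the gas phase, and a barrier is counted from the separated molecules. The calculation gives this step a 21.5 kcal/mol barrier in electronic energy above the separated molecules at ωB97M-V/def2-TZVP//B3LYP-D3(BJ)/def2-SVP in the gas phase.

What happens to that number when the vibrations enter? With their zero-point part, the step has a 22.8 kcal/mol barrier in electronic energy with zero-point energy above the separated molecules at ωB97M-V/def2-TZVP//B3LYP-D3(BJ)/def2-SVP in the gas phase. The thermal terms then lead to a 22.2 kcal/mol barrier in enthalpy above the separated molecules at ωB97M-V/def2-TZVP//B3LYP-D3(BJ)/def2-SVP in the gas phase.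

And as a free energy? Here the step stands at a 34.4 kcal/mol barrier in free energy (harmonic, 1 atm) above the separated molecules at ωB97M-V/def2-TZVP//B3LYP-D3(BJ)/def2-SVP in the gas phase. A second treatment of the vibrations puts it at a 35.6 kcal/mol barrier in free energy (low modes after Grimme, 1 atm) above the separated molecules at ωB97M-V/def2-TZVP//B3LYP-D3(BJ)/def2-SVP in the gas phase.

Which reference state belongs to such a number? For a free energy of dissolved species, the standard state is the reference condition in which every species stands at unit molar concentration. On that reference, the first treatment gives a 32.5 kcal/mol barrier in free energy (harmonic, 1 M) above the separated molecules at ωB97M-V/def2-TZVP//B3LYP-D3(BJ)/def2-SVP in the gas phase. The second gives a 33.7 kcal/mol barrier in free energy (low modes after Grimme, 1 M) above the separated molecules at ωB97M-V/def2-TZVP//B3LYP-D3(BJ)/def2-SVP in the gas phase.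

What if the geometries stay and the electronic method is exchanged? On the geometries optimised at B3LYP-D3(BJ)/def2-SVP, the saddle point's and those of the minima on both sides, the barrier in electronic energy above the separated molecules in the gas phase comes to 18.2 kcal/mol at B3LYP-D3(BJ)/def2-SVP, 20.9 kcal/mol at B3LYP/6-31G(d), 15.7 kcal/mol at PBE0-D3(BJ)/def2-SVP, 21.3 kcal/mol at ωB97X-D/def2-SVP and 21.5 kcal/mol at ωB97M-V/def2-TZVP.

How does each method stand against the one that made the geometries? In electronic energy in the gas phase, the change from B3LYP-D3(BJ)/def2-SVP to B3LYP/6-31G(d)//B3LYP-D3(BJ)/def2-SVP raises the barrier, counted from the separated molecules, by 2.7 kcal/mol. Likewise, in electronic energy in the gas phase, the change from B3LYP-D3(BJ)/def2-SVP to PBE0-D3(BJ)/def2-SVP//B3LYP-D3(BJ)/def2-SVP lowers the barrier, counted from the separated molecules, by 2.5 kcal/mol. And in electronic energy in the gas phase, the change from B3LYP-D3(BJ)/def2-SVP to ωB97X-D/def2-SVP//B3LYP-D3(BJ)/def2-SVP raises the barrier, counted from the separated molecules, by 3.1 kcal/mol.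

One question on the surroundings remains: what does a continuum around the molecules do? Going from the gas phase to the SMD (solvation model based on density) continuum model of acetonitrile at B3LYP-D3(BJ)/def2-SVP, in electronic energy, lowers the barrier, counted from the separated molecules, by 1.3 kcal/mol. In the same way, going from the gas phase to a conductor-like polarizable continuum model of toluene at B3LYP-D3(BJ)/def2-SVP, in electronic energy, moves the barrier, counted from the separated molecules, by 0.5 kcal/mol, which counts as about the same. Likewise, going from the gas phase to the SMD (solvation model based on density) continuum model of toluene at B3LYP-D3(BJ)/def2-SVP, in electronic energy, moves the barrier, counted from the separated molecules, by 0.4 kcal/mol, which counts as about the same.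

Where does the step lead?

The path ends with a reaction energy in electronic energy between the minima at the two ends of the path at B3LYP-D3(BJ)/def2-SVP in the gas phase that comes to -29.3 kcal/mol.

It also ends with a reaction energy in electronic energy between the minima at the two ends of the path at ωB97M-V/def2-TZVP//B3LYP-D3(BJ)/def2-SVP in the gas phase that comes to -31.6 kcal/mol.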